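In `C[C:7](C)(c1ccc(F)cc1)[c:9]1[n:3][o:1][c:4](=O)[o:6]1>>C[C:7](C)(c1ccc(F)cc1)[N:3]=[C:9]=[O:6].O=[C:4]=[O:1]`, C7-N3 has to be made and C7-C9, N3-O1 and C4-O6 have to be broken: what does each side contain, and where do the atoms of those bonds end up?

The step drawn here, read from left to right, is a loss of carbon dioxide from a dioxazolone to an isocyanate (the Lossen type).

Let us take the left side, a single molecule, `C[C:7](C)(c1ccc(F)cc1)[c:9]1[n:3][o:1][c:4](=O)[o:6]1`. The dioxazolone is a five-membered ring of two carbons, two oxygens and one nitrogen. Read from C9, the ring runs through N3, O1, C4 and O6 and closes back onto C9. C4 also carries a carbonyl oxygen outside the ring, an atom with no label of its own. C9 bears C7, a quaternary carbon with two methyl groups and a para-fluorophenyl group on it.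

The right side holds two molecules. Cutting N3-O1 and C4-O6 opens the ring in two places and divides its atoms into two sets: N3, C9 and O6 in one, O1 and C4 in the other. The first set makes up the functional group of the isocyanate `C[C:7](C)([N:3]=[C:9]=[O:6])c1ccc(F)cc1`, where a chain of two double bonds runs from N3 through C9 to O6, and C9-O6 rises to a double bond. In that molecule C7 is joined to N3, and C9 has no bond to C7. The second set, with the carbonyl oxygen, is carbon dioxide, `O=[C:4]=[O:1]`, in which O1-C4 rises to a double bond and C4 has two oxygens as its sole neighbours.

A single level serves throughout, B3LYP-D3(BJ)/def2-SVP in the gas phase, for geometries and harmonic frequencies too; the class is one in which one molecule becomes two; each reaction energy is the difference between the separate, relaxed molecules of the two sides: what the product side has, less what the reactant side has; each species counts as an ideal gas at 1 atm, 298.15 K.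

This step's reaction energy is -41.7 kcal/mol in electronic energy and -56.3 kcal/mol in free energy: a correction of -14.6 kcal/mol.

-13.1 kcal/mol is the entropy term by itself: splitting one molecule into two trades vibration for translation and rotation; zero-point energy and thermal enthalpy make up the other -1.5 kcal/mol of the correction.

Whatever the class, over 8,144 computed steps in which one molecule becomes two, the largest with 24 non-hydrogen atoms, -15.1 kcal/mol is the median correction, and from -17.1 kcal/mol to -13.3 kcal/mol lie four in five; for a step whose class is not counted, that gives: electronic reaction energy less 15.1 kcal/mol, margin 2.0 kcal/mol. That margin comes from the steps counted, most of which lose a small molecule, and does not hold for every class: many steps that split a molecule take off about 18 kcal/mol.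

In this class by itself 256 steps are counted: a median correction of -14.1 kcal/mol, with four in five from -14.6 kcal/mol to -13.7 kcal/mol; the step told here stands at the lower end of that range.

To estimate the reaction energy in free energy of a further step of this class, take 14.1 kcal/mol off its electronic reaction energy and allow 0.5 kcal/mol, as far as that range reaches from the median; both margins are on the correction between the two kinds of energy, neither on the level's own error.

On this step the coarser rule gives -56.8 kcal/mol against -56.3 kcal/mol computed: 0.5 kcal/mol apart, inside the coarser rule's margin of 2.0 kcal/mol.

The class's rule yields -41.7 kcal/mol less 14.1 kcal/mol, that is -55.8 kcal/mol, and leaves 0.5 kcal/mol to the computed -56.3 kcal/mol: inside the class's margin of 0.5 kcal/mol; here the two rules come equally near.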